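A: The forecaster could see the structures, the bonds that change, the level and the medium. It could see no number from the calculation. The step as drawn is `N[CH2:3][N:2](O)[CH:8](N)[NH2:1]>>N/[CH:8]=[N:2]/O.N[CH2:3][NH2:1]`.

B: Read the drawing for me. What is joined to what at the start?

A: N2 carries the hydroxyl group and is bonded to both C3 and C8. C3 carries an amino group besides N2. C8 carries N1 and another amino group besides N2. The chain C3, N2, C8, N1 therefore holds all the reacting atoms.

B: And what has to change along that chain?

A: The bond C3-N1 forms, C3-N2 breaks and C8-N1 breaks. C8-N2 rises to a double bond. One product keeps C8 and N2 with the hydroxyl group, and the other keeps C3 joined to N1.

B: What did the forecaster make of that?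

A: The forecaster pictured one cyclic transition state built from those four atoms. It reasoned that C3 would pass from N2 to N1 as C8 released N1.

B: And how high did it think the barrier would go?

A: It reasoned that the small ring and the displacement at saturated carbon would both be costly. It judged that the amino group on C8 would push and that the oxygen on N2 would help the leaving nitrogen. It also judged that the ring would keep the barrier above common polar steps.

B: What geometry did it picture at the top?

A: The forecaster pictured C3 roughly midway between N2 and N1. It expected C3-N1 and C3-N2 both to be stretched to comparable lengths. It reasoned that the new bond would lag a little, so C3-N2 should stay slightly shorter than C3-N1.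

B: And where on the path would that top lie?

A: It reasoned that two neutral closed-shell products would lie close to the reactant in energy, so the transition state should sit in the middle of the path.

B: Now the calculation. Is there a true saddle point?

A: The saddle point carries a single imaginary frequency of 254i cm-1.

B: Take the forming bond.

A: The calculation has C3-N1 measuring 1.47 Å at the product end of the path and C3-N1 measuring 2.43 Å at the transition state. The forecast of 2.05 Å for C3-N1 is 0.38 Å shorter than the calculated value.

B: Then the breaking bond, C3-N2?

A: The optimised structures have C3-N2 measuring 1.47 Å at the reactant end of the path and C3-N2 measuring 2.74 Å at the transition state. On this bond, the forecast of 1.95 Å for C3-N2 is 0.79 Å shorter than the calculated value.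

B: And the other breaking bond, C8-N1?

A: There the structures have C8-N1 measuring 1.47 Å at the reactant end of the path and C8-N1 measuring 1.52 Å at the transition state.

B: How high is the climb to that structure?

A: Unless something else is named, an energy here is an electronic energy at ωB97M-V/def2-TZVP on geometries from B3LYP-D3(BJ)/def2-SVP in the gas phase, and a barrier is counted from the minimum at the reactant end of the path. The step comes with a reaction energy of 3.4 kcal/mol in electronic energy between the minima at the two ends of the path at ωB97M-V/def2-TZVP//B3LYP-D3(BJ)/def2-SVP in the gas phase. The climb comes out as a 70.8 kcal/mol barrier in electronic energy above the minimum at the reactant end of the path at ωB97M-V/def2-TZVP//B3LYP-D3(BJ)/def2-SVP in the gas phase. The blind forecast of 38.0 kcal/mol for the barrier in electronic energy above the minimum at the reactant end of the path at ωB97M-V/def2-TZVP//B3LYP-D3(BJ)/def2-SVP in the gas phase lies 32.8 kcal/mol under the calculated value.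

B: How far has each bond come at that point?

A: By bond order is meant the Wiberg bond order in the IAO basis, by charge the IAO charge, at B3LYP-D3(BJ)/def2-SVP. The computed values are a C3-N1 bond order of 0.20 at the transition state and a C3-N2 bond order of 0.22. Beside them stand a C8-N1 bond order of 0.88 and a C8-N2 bond order of 1.12. C3-N1 stands at 20% of its change in bond order. C3-N2 stands at 77% of its change in bond order. C8-N1 stands at 11% of its change in bond order. The three forming and breaking bonds have made 36% of their change in bond order on average.

B: Which bond carries the motion through the saddle point?

A: Of the stretching of the three forming and breaking bonds in the imaginary mode, C3-N1 makes up 83%.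

B: Does any atom show a shift in charge?

A: N2 carries -0.13 e on N2 at the reactant end of the path and -0.44 e on N2 at the transition state.

B: And the position of the saddle point on the path?

A: The blind forecast that the transition state would be central does not hold: the saddle point is early.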